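`CC[N:3]=[N+:8]=[N-:4].N#C[C:2]#[C:6]C#N>>CC[n:3]1[n:8][n:4][c:6](C#N)[c:2]1C#N`

`Fc1cccc([N:3]=[N+:8]=[N-:4])c1.N#C[C:2]#[C:6]C#N>>N#C[c:2]1[n:3](-c2cccc(F)c2)[n:8][n:4][c:6]1C#N`

The two reactions shown share their class: either one, taken from left to right as drawn, is a 1,3-dipolar cycloaddition of an azide to an alkyne.

One swap separates the two reactions: the ethyl member carries an ethyl group on N3 of the azide, the 3-fluorophenyl member a 3-fluorophenyl group on that same atom. The left-hand side of each member holds two molecules: the azide, with the chain N3, N8, N4, and the alkyne, with C2 and C6 as its triple-bonded pair and a cyano group on each of them. The right-hand side of each member is a single molecule, a five-membered ring of three nitrogens and two carbons. Read round the ring, the atoms are N3, N8, N4, C6, C2. Two bonds form, the same two for both members: N3-C2 and N4-C6. The drawing breaks no bond outright. C2-C6, triple on the left, is a ring bond on the right, and so is N8-N4, double on the left. The formal charges on N8 and N4 are gone on the right. The changed group sits directly on N3, an atom with a new bond, on both sides. In the ethyl member its methylene carbon is the atom bonded to N3; in the 3-fluorophenyl member a ring carbon is, with the fluorine at the meta position of that benzene ring. On the right-hand side, N3 bears the group as the ring atom joined to C2 and N8.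

The four numbers rest on the structures optimised at B3LYP-D3(BJ)/def2-SVP; either member's reaction energy is a difference between the separate, relaxed molecules of the two sides: right-hand side less left-hand side; lower means further towards the negative; at 1.0 kcal/mol or less apart, two reaction energies are too close to call; gas phase and electronic energy are common to the four reaction energies.

Taken at B3LYP/def2-SVP, the reaction energy is -65.2 kcal/mol in the ethyl member's case and -57.3 kcal/mol in the 3-fluorophenyl member's: a difference of 7.9 kcal/mol, and the ethyl member lies lower.

The ethyl member's reaction energy at B3LYP-D3(BJ)/def2-SVP amounts to -71.6 kcal/mol, the 3-fluorophenyl member's to -64.4 kcal/mol, so that the ethyl member lies 7.2 kcal/mol lower.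

The 3-fluorophenyl member's reaction energy less the ethyl member's equals the energy of an exchange on paper, in which the 3-fluorophenyl member's reaction runs forwards and the ethyl member's backwards.

Putting B3LYP-D3(BJ)/def2-SVP in place of B3LYP/def2-SVP shifts the ethyl member's reaction energy by -6.4 kcal/mol and the 3-fluorophenyl member's by -7.1 kcal/mol; with its sign, the difference is +7.9 kcal/mol before and +7.2 kcal/mol after the change, 0.7 kcal/mol apart.

The count for this class covers 697 pairs built from 504 reactions: a pair's difference changes by a median of 0.5 kcal/mol, against 6.4 kcal/mol for a reaction energy alone, both as sizes; in eight pairs out of ten the change is 1.0 kcal/mol or less; of 446 pairs with a lower member at B3LYP/def2-SVP, that member is still the lower at B3LYP-D3(BJ)/def2-SVP in 388, the other one in 4, and the call is too close in 54; this pair is one of the pairs counted for the class.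

In the case of one more pair from this class, carry the difference at B3LYP/def2-SVP over unchanged; eight times out of ten the difference at B3LYP-D3(BJ)/def2-SVP lies within 1.0 kcal/mol of that; the lower member stays the lower in 388 of 446 pairs that can be ranked; single reaction energies are shifted at least twice as much, 6.4 kcal/mol against 0.5 kcal/mol in the median; the accuracy of either level is not what these counts test.

This pair: a change of 0.7 kcal/mol in the difference, within the 1.0 kcal/mol that covers eight pairs in ten; the ethyl member stays the lower member, at B3LYP/def2-SVP and at B3LYP-D3(BJ)/def2-SVP.

How often such an estimate holds was counted on some computed cases of the class; for further cases it may hold less often.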